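`CC[C:9]#[N+:3][O-:1].C/[CH:2]=[CH:8]/Br`

An ethyl group sits on C9 of the nitrile oxide `CC[C:9]#[N+:3][O-:1]`; C9 is triply bonded to N3, and N3 is singly bonded to O1. N3 carries the formal positive charge and O1 the formal negative charge, and C9 and O1 are the two ends of this three-atom unit. The alkene `C/[CH:2]=[CH:8]/Br` has two unlike ends: C2 bears a methyl group and C8 bears a bromine atom, each beside one hydrogen, and the two groups stand trans across the double bond as drawn.

C9 and O1 must each find a partner among C2 and C8, and there are two ways to pair them. In one pairing, `CC[C:9]#[N+:3][O-:1].C/[CH:2]=[CH:8]/Br>>CC[C:9]1=[N:3][O:1][C@H:2](C)[C@H:8]1Br`, C9-C8 forms and O1-C2 forms. The carbon with the bromine is then bound to C9 and the carbon with the methyl group to O1. This path goes by the name bromo-bearing carbon at carbon. In the other pairing, `CC[C:9]#[N+:3][O-:1].C/[CH:2]=[CH:8]/Br>>CC[C:9]1=[N:3][O:1][C@H:8](Br)[C@H:2]1C`, C9-C2 forms and O1-C8 forms. The carbon with the bromine is now bound to O1 and the carbon with the methyl group to C9. This is the bromo-bearing carbon at oxygen path.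

Two bonds form on each path, and each product is a ring of five atoms: C9, N3, O1 and the two alkene carbons. On both sides of the fork C8-C2 drops to a single bond, and C9 and N3 go from a triple to a double bond as drawn. Three questions stand open. Where on its path does each transition state lie? How high is each barrier? In what do the two transition states differ?

Both paths begin from the same two molecules. The bond orders are of Wiberg's kind, in the IAO basis and the charges are IAO charges, at B3LYP-D3(BJ)/def2-SVP. As for the position along the path, the transition state is early in both paths. Set side by side, the two paths are about the same in the mean share of their change in bond order that the two forming bonds have made, the charge on C9 and the charge on O1, all at the transition state.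

Now the heights. The level is ωB97M-V/def2-TZVP//B3LYP-D3(BJ)/def2-SVP in the gas phase, the energies are given in electronic energy and a barrier is counted from the separated molecules, unless something else is named. Between the two transition states, going from the bromo-bearing carbon at oxygen path to the bromo-bearing carbon at carbon path lowers the barrier in electronic energy above the separated molecules at ωB97M-V/def2-TZVP//B3LYP-D3(BJ)/def2-SVP in the gas phase by 1.9 kcal/mol, from 15.8 kcal/mol to 13.9 kcal/mol. With these two barriers in place, the bromo-bearing carbon at carbon path is favoured over the bromo-bearing carbon at oxygen path, of the paths computed.

What separates the two saddle points? How evenly do the two forming bonds progress on each path? In the calculation, the synchronicity at the transition state of the bromo-bearing carbon at carbon path, 0.91, is larger than that at the transition state of the bromo-bearing carbon at oxygen path, 0.77.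

A further measure sits on the alkene carbons. C8 carries the bromine on both paths and C2 the methyl group; the partners of these two atoms are what differ. The optimised structure shows a charge of -0.23 e on C8 at the transition state of the bromo-bearing carbon at carbon path and a charge of -0.08 e on C2. The other saddle point carries a charge of -0.18 e on C8 at the transition state of the bromo-bearing carbon at oxygen path and a charge of -0.15 e on C2.

Beyond the transition states stand the products, two rings that differ in where the bromine sits. For the whole step, the reaction energy in electronic energy between the separate, relaxed molecules of the two sides at ωB97M-V/def2-TZVP//B3LYP-D3(BJ)/def2-SVP in the gas phase on the bromo-bearing carbon at oxygen path, -51.6 kcal/mol, and that on the bromo-bearing carbon at carbon path, -50.7 kcal/mol, are about the same.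

A second pair of barriers belongs beside the first: the barrier in electronic energy above the separated molecules at B3LYP-D3(BJ)/def2-SVP in the gas phase on the bromo-bearing carbon at oxygen path, 11.3 kcal/mol, is higher than that on the bromo-bearing carbon at carbon path, 9.4 kcal/mol.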